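In `CO[CH:3]=[C:1]=O.CC(C)[C:4](C)=[C:2]=O>>CO[C@H:3]1[C:1](=O)[C@@:4](C)(C(C)C)[C:2]1=O`, the bonds to be made are C3-C2 and C1-C4. No bond breaks outright: C3-C1 drops to a single bond, and C4-C2 drops to a single bond.

What does each partner bring to these bonds? `CO[CH:3]=[C:1]=O` is methoxyketene: C3 carries one hydrogen and the methoxy group, and C1 is its carbonyl carbon, doubly bonded to C3 and to oxygen. `C[C:4](=[C:2]=O)C(C)C` is a ketene too: C4 carries a methyl group and an isopropyl group, and C2 is its carbonyl carbon, doubly bonded to C4 and to oxygen.

Which atom meets which? Each new bond joins the substituted end of one ketene to the carbonyl carbon of the other: C3 bonds to C2, and C4 bonds to C1. The two carbonyl carbons stay unbonded to each other, and so do the two substituted ends.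

What stands at the end? `CO[C@H:3]1[C:1](=O)[C@@:4](C)(C(C)C)[C:2]1=O` is a four-membered ring of carbon atoms, with C3, C1, C4 and C2 in that order around it. C1 and C2 keep their oxygens as ketone groups and lie across the ring from each other. C3 bears the hydrogen and the methoxy group and has four single bonds, and C4 bears the methyl and isopropyl groups and has no hydrogen. Both are drawn as stereocentres with a defined configuration.

How many steps does this take? The calculation treats it as one: C3-C2 and C1-C4 form in the same step, across one saddle point between the complex of the two partners and the product.

How high is that saddle point?

Each number in a solvent rests on single points at the gas-phase geometries, in electronic energy at B3LYP-D3(BJ)/def2-SVP, and is set against the gas phase; the barrier is counted from the complex of the two partners; up to 0.5 kcal/mol counts as about the same. The calculation gives this step a barrier of 20.9 kcal/mol in the gas phase.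

Acetonitrile lowers the barrier by 4.7 kcal/mol in the conductor-like model and lowers it by 5.1 kcal/mol in SMD. Toluene lowers the barrier by 2.4 kcal/mol in the conductor-like model and lowers it by 2.3 kcal/mol in SMD. In the conductor-like model the barrier comes out 2.3 kcal/mol lower in acetonitrile than in toluene.

Charges are IAO charges. The labelled atoms are the carbonyl carbons C1 and C2 and the substituted ketene ends C3 and C4 as drawn, where C3-C2 and C1-C4 form while C3-C1 and C4-C2 each drop to a single bond. At the transition state the labelled atoms bear 0.26 e less charge, signs aside, than at the reactant end of the path. Of every 100 steps computed alike whose labelled atoms bear over 0.10 e less charge, signs aside, at the transition state, acetonitrile in the conductor-like model lowers the barrier in 31, leaves it about the same in 36 and raises it in 33: this step is one of the 31 with the lower barrier; in SMD acetonitrile lowers this step's barrier.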